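The thought that comes at once on seeing `C[C:8]1=[CH:3][CH2:5][S:1][CH:7]=[CH:2]1>>C/[C:8]([CH:3]=[CH2:5])=[CH:2]/[CH:7]=[S:1]` is of what the open chain costs. As drawn, from left to right, this step is a six-electron ring opening of a 2H-thiopyran, in which the bond from sulfur to the saturated ring carbon breaks, to an open-chain thiocarbonyl compound with a cis middle double bond. Read off the drawing, the ring has six atoms, and S1 sits between the saturated C5 and C7. On the right of the arrow sulfur is doubly bonded to C7, C5 ends as a methylene doubly bonded to C3, C3-C8 and C2-C7 drop to single bonds on either side of the new C8-C2 double bond, and the methyl group stays on C8.

The forecaster judged that the open chain should lie well above the ring. It reasoned that a carbon-sulfur double bond is a weak, poorly overlapping pi bond, and that sulfur in the ring keeps two normal single bonds. A step that climbs should have a transition state resembling the product, so the forecaster expected a late transition state. The S1-C5 distance should then be long at the saddle point, and the redistribution of the pi electrons should be far along. The forecaster argued that the large, soft orbitals of sulfur would allow bonding at long range and keep the barrier in check. The estimate of the barrier would then come from balancing the strength of the carbon-sulfur single bond against a delocalized transition state.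

Each of those claims needs testing, and the energy of the open chain is the place to start. Is the step uphill at all? The setting, unless another is named: electronic energy, ωB97M-V/def2-TZVP//B3LYP-D3(BJ)/def2-SVP, the gas phase, with a barrier measured from the reactant at its lowest located minimum. Between the two ends the calculation places a reaction energy of 18.1 kcal/mol between the reactant and the product, each at its lowest located minimum, in electronic energy at ωB97M-V/def2-TZVP//B3LYP-D3(BJ)/def2-SVP in the gas phase.

Does anything stand on the path between them, such as an intermediate? The path has a single stage, and the saddle point carries a single imaginary frequency of 244i cm-1.

What does the breaking bond have to do to reach that point? The optimised structures have an S1-C5 distance of 1.84 Å at the reactant end of the path and an S1-C5 distance of 2.58 Å at the transition state. The forecast of 2.45 Å for S1-C5 turned out 0.13 Å too short, which counts as a hit.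

How high is the climb to that geometry, and how much does the answer depend on the method? On the geometries optimised at B3LYP-D3(BJ)/def2-SVP, the saddle point's and those of the minima on both sides, the barrier in electronic energy above the reactant at its lowest located minimum in the gas phase comes to 23.9 kcal/mol at B3LYP-D3(BJ)/def2-SVP, 24.2 kcal/mol at B3LYP-D3(BJ)/def2-TZVP, 29.2 kcal/mol at PBE0-D3(BJ)/def2-TZVP, 29.9 kcal/mol at ωB97X-D/def2-SVP and 31.5 kcal/mol at ωB97M-V/def2-TZVP. The blind forecast of 33.0 kcal/mol for the barrier in electronic energy above the reactant at its lowest located minimum at ωB97M-V/def2-TZVP//B3LYP-D3(BJ)/def2-SVP in the gas phase turned out 1.5 kcal/mol too high, which counts as a hit.

Does a continuum medium shift that barrier? At B3LYP-D3(BJ)/def2-SVP, in electronic energy, the SMD (solvation model based on density) continuum model of acetonitrile in place of the gas phase moves the barrier, counted from the reactant at its lowest located minimum, by 0.2 kcal/mol: the two values count as about the same. At B3LYP-D3(BJ)/def2-SVP, in electronic energy, the SMD (solvation model based on density) continuum model of toluene in place of the gas phase moves the barrier, counted from the reactant at its lowest located minimum, by 0.1 kcal/mol: the two values count as about the same.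

A distance leaves a further question open: how much bonding is left across the gap, and what has the rest of the ring done? Bond orders are Wiberg bond orders in the IAO basis and charges are IAO charges, at B3LYP-D3(BJ)/def2-SVP. The saddle point has S1-C5 with a bond order of 0.32 at the transition state. On either side of the breaking bond stand S1-C7 with a bond order of 1.58 and C5-C3 with a bond order of 1.58. Across the ring lie C8-C2 with a bond order of 1.43, C3-C8 with a bond order of 1.29 and C2-C7 with a bond order of 1.36.

What of the two atoms that part? Sulfur shows a charge of 0.18 e on S1 at the reactant end of the path and a charge of -0.03 e on S1 at the transition state. Its partner shows a charge of -0.31 e on C5 at the reactant end of the path and a charge of -0.21 e on C5 at the transition state.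

One question remains: how far along its own change has the breaking bond come? S1-C5 stands at 73% of its change in bond order. The blind forecast that the transition state would be late holds: this is a late transition state.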